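Exam question: for the step `CC(C)/[C:9](C)=[S+:6]/[O-:8].C[C:2]#[C:7]Br>>CC(C)[C@@:9]1(C)[S:6][O:8][C:7](Br)=[C:2]1C`, at what point of its path does the saddle point lie, how does that position go with the reaction energy inside the class and from class to class, and does this step go with its class?

Two bonds have to be made, C9-C2 and O8-C7, and no bond is drawn as broken; C9-S6 drops to a single bond, and C2-C7 drops to a double bond. One reactant is the sulfine `C/C(=[S+]\[O-])C(C)C`, the other is the alkyne `CC#CBr`, and the product is `CC1=C(Br)OS[C@]1(C)C(C)C`.

As drawn, from left to right, this step is a 1,3-dipolar cycloaddition of a sulfine (a thiocarbonyl oxide) to an alkyne.

In the sulfine, C9 is doubly bonded to S6, S6 carries the formal positive charge, and O8, singly bonded to S6, carries the formal negative charge. C9 also bears a methyl group and an isopropyl group. The two ends of the alkyne differ: C2 bears a methyl group and C7 a bromine atom. The carbon end of the sulfine, C9, meets the methyl-bearing carbon C2, and the oxygen end, O8, meets the bromine-bearing carbon C7. S6 is the middle atom of the unit C9, S6, O8 and takes part in neither forming bond. At the saddle point the reacting atoms C9, S6, O8, C7 and C2 form a ring of five atoms.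

The product is a five-membered ring that runs C9, S6, O8, C7, C2 and back to C9, and it carries no formal charges. S6-O8 is drawn as a single bond on both sides of the arrow. C9 is now a saturated ring carbon with four different neighbours, namely S6, C2, the methyl group and the isopropyl group, and it is drawn as a stereocentre. C7 keeps its bromine atom and now carries O8 as well, while C2 keeps its methyl group. The groups next to the forming bond C9-C2 are thus the methyl and isopropyl groups on C9 and the methyl group on C2. The group next to the forming bond O8-C7 is the bromine atom on C7.

Energies are electronic, at B3LYP-D3(BJ)/def2-SVP in the gas phase, counted from the complex of the two partners; how far a bond has come means the share made of its change in Wiberg bond order between the path's two ends.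

22.0 kcal/mol is the barrier, -56.9 kcal/mol the reaction energy.

The saddle point has C9-C2 at 2.35 Å (bond order 0.29) and O8-C7 at 2.10 Å (bond order 0.30).

29%: so far, on the mean, the two forming bonds have come at the saddle point; over 405 steps of the class, computed alike, the median is 30%, and the middle eight tenths run from 28% to 31%: this step lies at the lower edge of that span.

Halved at the median of their reaction energies, -57.5 kcal/mol, these steps show a median of 29% at the saddle points of the more downhill half and of 30% in the other half: in this class the two halves do not part clearly; this step is of the less downhill half.

Beside two other classes computed alike, from the most downhill on, each with its median reaction energy and the median of how far the bonds have come at its saddle points: this step's own class, 405 steps: -57.5 kcal/mol, 30%; 251 steps of the kind a [2+2] cycloaddition of two ketenes to a 4-alkylidene beta-lactone (the diketene type): -30.8 kcal/mol, 33%; 409 steps of the kind a retro-hetero-Diels-Alder loss of carbon dioxide from a 3,6-dihydro-2-pyranone to a diene: -0.4 kcal/mol, 53%. Oxidised sulfur needs a larger basis than def2-SVP. On the same geometries the more reliable ωB97M-V/def2-TZVP gives this step a barrier of 29.8 kcal/mol and a reaction energy of -48.8 kcal/mol. At ωB97M-V/def2-TZVP the median reaction energy for this step's class would be about -50 kcal/mol in place of -57.5 kcal/mol.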